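`C[C:5](C)=[CH:3]C(F)F.CC(C)[C:8](=[O:2])[O:10][OH:4]>>C[C:5]1(C)[C@H:3](C(F)F)[O:4]1.CC(C)[C:8]([OH:2])=[O:10]`

`C[C:5](C)=[CH:3]C(F)(F)F.CC(C)[C:8](=[O:2])[O:10][OH:4]>>C[C:5]1(C)[C@H:3](C(F)(F)F)[O:4]1.CC(C)[C:8]([OH:2])=[O:10]`

Each of the two reactions drawn here, read from left to right, is an epoxidation of an alkene by a peracid (the Prilezhaev reaction).

The difluoromethyl member and the trifluoromethyl member use the same oxidant: a peracid with an isopropyl group on its carbonyl carbon, C8. C8 carries a double bond to O2 and a single bond to O10, O10 is tied to O4, and O4 holds the hydrogen H4. The alkenes also share one end: C5 carries two methyl groups and a double bond to C3, and C3 carries one hydrogen.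

The bond changes are the same in both reactions. O4 passes from the peracid to the alkene: the O4-O10 bond breaks, and C5-O4 and C3-O4 form. C5-C3 drops to a single bond. H4 changes oxygens within the peracid: the O4-H4 bond breaks and the H4-O2 bond forms. O10-C8 rises to a double bond, and C8-O2 drops to a single bond.

The one change between the members sits on C3, one of the two carbons that O4 bonds to. The difluoromethyl member has a difluoromethyl group there, with two fluorines and a hydrogen on the group's carbon. The trifluoromethyl member has a trifluoromethyl group there, with three fluorines on that carbon. The group is bonded directly to C3, and none of its own bonds change.

One product is an epoxide. Its ring has three members, two carbons and one oxygen. One ring carbon carries two methyl groups, and the other carries a hydrogen and the fluorinated group. The second product, the same for both members, is the carboxylic acid with the isopropyl group.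

The level and the medium stay the same throughout: B3LYP-D3(BJ)/def2-SVP, in the gas phase; each structure is optimised at B3LYP-D3(BJ)/def2-SVP, and the harmonic frequencies are computed on it at the same level; the zero of both barriers is the separated molecules; two barriers that lie 1.0 kcal/mol or less apart count as too close to call; a free energy here means 298.15 K and an ideal gas at 1 atm for every molecule; at the saddle point the two molecules move as one: of two molecules' translation and rotation only one molecule's is left, and the free energy counts that loss where the electronic energy does not.

The difluoromethyl member's barrier stands at 10.3 kcal/mol and the trifluoromethyl member's at 13.2 kcal/mol in electronic energy; the gap is 2.9 kcal/mol, and the lower barrier is the difluoromethyl member's.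

In free energy the barrier is 21.2 kcal/mol for the difluoromethyl member and 23.8 kcal/mol for the trifluoromethyl member, a gap of 2.6 kcal/mol with the difluoromethyl member as the lower.

The difluoromethyl member's barrier moves by +10.9 kcal/mol from electronic energy to free energy, the trifluoromethyl member's by +10.6 kcal/mol; the gap, the trifluoromethyl member's barrier less the difluoromethyl member's, goes from +2.9 kcal/mol to +2.6 kcal/mol: a move of 0.3 kcal/mol.

With 551 pairs of 404 reactions of this class counted, barriers move by 10.9 kcal/mol in the median, gaps by 0.3 kcal/mol, each taken without its sign; in eight of ten pairs the gap moves by 0.8 kcal/mol at most; where the gap is called in electronic energy, in 390 pairs, the order holds in free energy in 361, turns in none and is too close to call in 29; the count holds this pair too.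

For a further pair of this class, the estimate of the gap in free energy is the gap in electronic energy, to within 0.8 kcal/mol in eight cases of ten; a single barrier is another matter: its median move, 10.9 kcal/mol, is at least twice the gap's, 0.3 kcal/mol; what is counted is how the change of the kind of energy carries through a pair, not the error of the harmonic treatment.

Here the gap moves by 0.3 kcal/mol and so lies within the 0.8 kcal/mol that eight of ten keep; and the order stands: the lower barrier is the difluoromethyl member's in electronic energy and in free energy.

How often such an estimate holds was counted on some computed cases of the class; for further cases it may hold less often.

Outside that comparison, on the same geometries, ωB97M-V/def2-TZVP gives electronic barriers of 22.5 kcal/mol for the difluoromethyl member and 26.5 kcal/mol for the trifluoromethyl member, though it may overshoot there.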